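Bonds to make and break in `C=[CH:2][O:6]C.C=C(C)[CH:9]=[CH2:5]>>C=C(C)[CH:9]([CH2:5][O:6]C)[CH:2]=C`: C9-C2 forms, C5-O6 forms, O6-C2 breaks. The steps classed with this one are steps that start from two molecules, taken from a public data set and computed anew; they share one pattern of bonds with it: a carbon-carbon bond forms, a carbon-oxygen bond forms, a carbon-oxygen bond breaks and a carbon-carbon double bond becomes a single bond. Of a structure only the changing bonds, and which of them have an atom in common, decide on membership; 10 non-hydrogen atoms is the largest member's size. The first molecule is methyl vinyl ether. C2 is its inner vinyl carbon: a CH that carries a terminal methylene through a double bond and O6 through a single bond, and O6 carries a methyl group. The second molecule is isoprene. C9 is a CH with a double bond to the methylene end C5, and its remaining single bond runs to the neighbouring alkene carbon, which carries a methyl group and a terminal methylene of its own. C9-C5 drops to a single bond, and its two ends split the ether between them: the vinyl group goes to C9, the methoxy group to C5. At the saddle point the reacting atoms C2, O6, C5 and C9 form a ring of four atoms. New in the product is a C9 that bears one hydrogen, the vinyl group, the isopropenyl group and a methoxymethyl group, whose methylene is C5. Barriers from the separated molecules, in electronic energy, in the gas phase, on geometries optimised at B3LYP-D3(BJ)/def2-SVP. +3.5 kcal/mol: by so much this step's barrier moves from B3LYP-D3(BJ)/def2-SVP, 66.1 kcal/mol, to ωB97M-V/def2-TZVP, 69.6 kcal/mol. Of its class 179 steps are computed alike: for them that move has a median of +5.3 kcal/mol, and eight of ten lie between +2.7 kcal/mol and +9.2 kcal/mol: this step lies inside that span. Take the barrier at B3LYP-D3(BJ)/def2-SVP of a next step computed alike and add the median of its class; the barrier at ωB97M-V/def2-TZVP should lie within 3.9 kcal/mol of that: the sum lay that near in eight of ten or more of the steps counted. Taken as it is, this step's barrier at B3LYP-D3(BJ)/def2-SVP misses the one at ωB97M-V/def2-TZVP by 3.5 kcal/mol; once the median is added the distance is 1.8 kcal/mol (the sum: 71.4 kcal/mol): within the allowance. This step is one of the 179 steps counted.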